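The reacting atoms form a ring of five atoms at the saddle point of the step `Cl[C:2]#[N+:1][O-:4].COC(=O)[C:8](Cl)=[CH2:7]>>COC(=O)[C@@:8]1(Cl)[C:2](Cl)=[N:1][O:4][CH2:7]1`. Three of the five come from the nitrile oxide `[O-:4][N+:1]#[C:2]Cl`: C2, which carries a chlorine, then N1 and O4. The other two come from the alkene `[CH2:7]=[C:8](Cl)C(=O)OC`: the methylene end C7 and its neighbour C8, which bears a chlorine and the ester group. In the transition state, the ester carbonyl group is s-cis to the reacting C8-C7 double bond. As drawn, the nitrile oxide joins C2 to N1 by a triple bond, N1 bears a formal positive charge and O4 a formal negative charge, so the two ends of this three-atom unit are C2 and O4. In the alkene, C8 and C7 share a double bond. Each end of the three-atom unit has to meet one carbon of the alkene, and the labels say which way round: C2 meets C8, and O4 meets C7. Two bonds form, C2-C8 and O4-C7, and the ring closes. At C2 the new bond to C8 takes up a valence, and C2-N1 drops to a double bond. In the alkene part, C8-C7 drops to a single bond. C8 then holds four different groups: the chlorine, the ester group, C2 and C7. It is a stereocentre, drawn with one configuration in the product `COC(=O)[C@:8]1(Cl)[CH2:7][O:4][N:1]=[C:2]1Cl`. In that product the ring runs from C8 to C2, N1, O4, C7 and back to C8, C2 still carries its chlorine, and N1 and O4 bear no formal charge. How high is this saddle point?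

No structure was relaxed in a solvent: each number there rests on single points at the gas-phase geometries and is set against the gas phase; energies are electronic, at B3LYP-D3(BJ)/def2-SVP, the barrier counted from the complex of the two partners; 0.5 kcal/mol or less counts as about the same. For this ring closure the calculation gives a barrier of 11.1 kcal/mol in the gas phase. The conductor-like model raises the barrier by 1.1 kcal/mol in acetonitrile and raises it by 0.6 kcal/mol in toluene. SMD raises the barrier by 0.7 kcal/mol in acetonitrile and raises it by 0.5 kcal/mol in toluene: the second counts as about the same as in the gas phase. The conductor-like model and SMD lie within 0.5 kcal/mol of each other in the barrier, for each solvent. Charges are IAO charges. As drawn, the labelled atoms are C2, N1 and O4 of the nitrile oxide and C7 and C8 of the alkene; at them C2-C8 and O4-C7 form, C2-N1 drops to a double bond and C8-C7 drops to a single bond. Signs aside, the labelled atoms bear 0.26 e less charge at the transition state than at the reactant end of the path. In every 100 steps computed alike whose labelled atoms bear over 0.10 e less charge, signs aside, at the transition state, acetonitrile in the conductor-like model lowers the barrier in 31, raises it in 34 and leaves it about the same in 35: this step belongs to the 34 with the higher barrier; in SMD acetonitrile raises this step's barrier.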